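`C[O:8][C@@H:3](C)[C@@:5](C)(N)[OH:6]>>C[O:8][C@@:5](C)(N)[C@@H:3](C)[OH:6]` Of the four carbon-oxygen bonds that change, the two held by the methoxy oxygen and the two held by the hydroxyl oxygen, which has come furthest at the transition state? The molecule is a butane chain whose two inner carbons are neighbours: one bears a hydrogen, a methyl group and the methoxy group, its neighbour a methyl group, an amino group and the hydroxyl group. The two oxygen groups change places: C5-O8 and C3-O6 form, C5-O6 and C3-O8 break, and the reacting atoms make a ring of four atoms at the transition state.

Reactant end of the path, transition state, product end: in that order, the Wiberg orders (IAO basis, at B3LYP-D3(BJ)/def2-SVP) of the bonds that change: C5-O8 0.03, 0.14, 0.91; C3-O6 0.03, 0.44, 0.98; C5-O6 0.92, 0.25, 0.03; C3-O8 0.96, 0.35, 0.03. C5 is the carbon with the amino group, and both of its bonds to oxygen are named by the calculation: of the bonds that form or break, C5-O6, which breaks, has come furthest at the transition state, 75% of its change in bond order, and C5-O8, which forms, least, 12%. The synchronicity at the transition state is 0.71: it is counted over the bonds that form or break (C5-O8, C3-O6, C5-O6 and C3-O8), and 1 would mean that all of them have gone through the same share of their change in bond order.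

In e, and once more in the order reactant end of the path, transition state, product end, the labelled atoms bear these IAO charges, at B3LYP-D3(BJ)/def2-SVP: C5 0.31, 0.33, 0.30; O6 -0.56, -0.69, -0.55; C3 0.10, 0.12, 0.10; O8 -0.39, -0.61, -0.41. O8 is the methoxy oxygen, which keeps its methyl group throughout, and O6 is the hydroxyl oxygen, which keeps its hydrogen; of the three places it is at the transition state that O8 is most negative: by 0.22 e against the reactant end of the path, by 0.20 e against the product end; of the three places it is at the transition state that O6 is most negative: by 0.13 e against the reactant end of the path, by 0.14 e against the product end. Signs left aside, there is more charge on the labelled atoms at the transition state than at the reactant end of the path or at the product end. The Wiberg orders of an atom's own changing bonds, summed at the reactant end of the path, then at the transition state, then at the product end: O8 (C5-O8 and C3-O8): 0.99, 0.49, 0.94, with its lowest value at the transition state; O6 (C3-O6 and C5-O6): 0.95, 0.69, 1.01, with its lowest value at the transition state. Lowest at the transition state, by 0.10 or more against both ends, in 95, neither lowest nor highest by that much in 5, highest in 0: that is how the sum of the orders of an atom's changing bonds stands in every 100 labelled atoms, in the steps computed for this set as this one was, that have two or more such bonds and are more negative at the transition state than at either end of the path; O8 is among the 95 with the lowest sum at the transition state; O6 is among the 95 with the lowest sum at the transition state. For the exchange of the methoxy and hydroxyl groups between C3 and C5 the calculation gives a barrier in electronic energy above the minimum at the reactant end of the path at ωB97M-V/def2-TZVP//B3LYP-D3(BJ)/def2-SVP in the gas phase that comes to 74.7 kcal/mol.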